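A: Take the bonds that have to change in `C[Si](C)(C)C[C:1]1=[CH:8][CH2:7][CH2:3]1>>C[Si](C)(C)C[C:1]([CH:8]=[CH2:7])=[CH2:3]`. C7-C3 breaks. C7-C8 rises to a double bond, C1-C3 rises to a double bond, and C8-C1 drops to a single bond.

B: Which new bond forms between atoms that were apart?

A: None. Every carbon pair joined in the product is joined in the reactant already, and the one connection lost is C7-C3. The other three bonds keep their atoms and change their order.

B: Read me the reactant.

A: `C[Si](C)(C)C[C:1]1=[CH:8][CH2:7][CH2:3]1` is a cyclobutene: a ring of four carbons with one double bond. C1 and C8 are the carbons of that double bond. C1 carries the trimethylsilylmethyl group, C8 carries one hydrogen, and C7 and C3 are ring methylene carbons.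

B: How are those two placed in the ring?

A: C7 is joined to C8 and C3 to C1, so C7-C3 lies across the ring from C8-C1, the drawn double bond.

B: And what does the silicon do?

A: No bond at silicon stands among those that change. The group stays on C1 through its methylene carbon, and its three methyl groups stay on silicon.

B: Does any hydrogen move?

A: None moves. C3 and C7 each keep two hydrogens, and C8 keeps its one.

B: And the product, `C=CC(=C)C[Si](C)(C)C`, is a chain with no ring left?

A: Yes, a butadiene. C3 and C7 are its two methylene ends, C1 and C8 are its inner carbons, and the trimethylsilylmethyl group is bonded to C1.

B: How high is the pass from the ring to the chain?

A: Each number in a solvent rests on single points at the gas-phase geometries, in electronic energy at B3LYP-D3(BJ)/def2-SVP, and is set against the gas phase; the barrier is counted from the minimum at the reactant end of the path; up to 0.5 kcal/mol counts as about the same. For this ring opening the calculation gives a barrier of 36.0 kcal/mol in the gas phase. With the conductor-like model, acetonitrile lowers the barrier by 0.1 kcal/mol; toluene lowers it by 0.1 kcal/mol: both count as about the same as in the gas phase. With SMD, acetonitrile raises the barrier by 0.8 kcal/mol; toluene raises it by 1.0 kcal/mol. The two continuum models part most for toluene: SMD gives a barrier 1.1 kcal/mol higher than the conductor-like model.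

B: By charge is meant the IAO charge.

A: The labelled atoms are C1, C8, C7 and C3, the carbons of the ring as drawn: C7-C3 breaks, C7-C8 rises to a double bond, C1-C3 rises to a double bond and C8-C1 drops to a single bond. Signs aside, the labelled atoms bear about as much charge at the transition state as at the reactant end of the path. In every 100 steps computed alike whose labelled atoms bear about as much charge, signs aside, at the transition state, acetonitrile in the conductor-like model lowers the barrier in 54, raises it in 13 and leaves it about the same in 33: this step belongs to the 33 with about the same barrier; in SMD acetonitrile raises this step's barrier.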